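`N[c:6]1[cH:1][o:7][cH:2][cH:9]1`

What can be read off the drawings before any number is asked for? Both members are furans, five-membered rings, and they differ only in the group on C6: an amino group in `N[c:6]1[cH:1][o:7][cH:2][cH:9]1`, a cyano group in `N#C[c:6]1[cH:1][o:7][cH:2][cH:9]1`. C6 is itself a reacting atom. H9 moves over from the neighbouring ring carbon: C9-H9 breaks and C6-H9 forms. O7-C2 breaks, which opens the ring, and the amino member ends as `N[C@H:6]([CH:1]=[O:7])[C:9]#[CH:2]`, an aldehyde with an alkyne end. The varied group therefore sits directly on the carbon that receives the hydrogen.

What would one make of that from the structures alone? The forecaster pictured the oxygen building the carbonyl with C1, and it reasoned that the electron pair between C1 and C6 would be pushed onto C6. The forecaster thought C6 would then take up H9 as a proton. A cyano group on that carbon was expected to spread out the negative charge. The forecaster argued that the amino lone pair would push further density onto the same carbon. It therefore expected the cyano member to have the barrier that lies below, with a clear gap.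

An energy needs its convention named: barriers are counted from the minimum at the reactant end of the path; unless something else is named they are given in electronic energy, in the gas phase, at ωB97M-V/def2-TZVP//B3LYP-D3(BJ)/def2-SVP. As to which member lies below, the blind forecast that the cyano member would have the lower barrier does not hold: the barrier in electronic energy above the minimum at the reactant end of the path at ωB97M-V/def2-TZVP//B3LYP-D3(BJ)/def2-SVP in the gas phase for the cyano member, 95.6 kcal/mol, is higher than that for the amino member, 89.5 kcal/mol. For the size of the difference, the blind forecast of 5.0 kcal/mol for the gap by which the cyano member would lie below the other, both barriers taken in electronic energy above the minimum at the reactant end of the path at ωB97M-V/def2-TZVP//B3LYP-D3(BJ)/def2-SVP in the gas phase, came out 11.1 kcal/mol too large. Put from one member to the other, the barrier in electronic energy above the minimum at the reactant end of the path at ωB97M-V/def2-TZVP//B3LYP-D3(BJ)/def2-SVP in the gas phase of the cyano member lies 6.1 kcal/mol above that of the amino member.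

What has to be known next is how the two saddle points are built, and for that the terms come in: charges are IAO charges and bond orders are Wiberg bond orders in the IAO basis, at B3LYP-D3(BJ)/def2-SVP. The hydrogen is the thing to ask about, being bound for the substituted carbon. In the optimised structure C9-H9 at the transition state of the amino member, 1.56 Å, is longer than C6-H9, 1.18 Å, and C6-H9 at the transition state of the cyano member, 1.17 Å, is shorter than C9-H9, 1.55 Å. How does the ring opening stand against the hydrogen shift? In the amino case at the transition state of the amino member, C6-H9 is further along than O7-C2, and C9-H9 is further along than O7-C2 at the transition state of the amino member. In the cyano case C6-H9 is further along than O7-C2 at the transition state of the cyano member, and at the transition state of the cyano member, C9-H9 is further along than O7-C2. On the position along the path, the transition state is central in both members. Set side by side, the two members are about the same in the C6-H9 distance, the C9-H9 distance, the O7-C2 distance and the charge on C2, all at the transition state.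

Where do the members part, then? At the end of the step, the reaction energy in electronic energy between the minima at the two ends of the path at ωB97M-V/def2-TZVP//B3LYP-D3(BJ)/def2-SVP in the gas phase for the amino member, 37.9 kcal/mol, is lower than that for the cyano member, 44.7 kcal/mol. Among the charges, the charge on C6 at the transition state of the cyano member, -0.17 e, is more negative than that at the transition state of the amino member, -0.01 e. On the ring oxygen, the charge on O7 at the transition state of the cyano member, -0.16 e, is more positive than that at the transition state of the amino member, -0.19 e. The carbon that gives up the hydrogen remains: the charge on C9 at the transition state of the cyano member, -0.34 e, is more positive than that at the transition state of the amino member, -0.40 e. Which charge on C9 goes with which barrier?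

In this pair the lower barrier in electronic energy above the minimum at the reactant end of the path at ωB97M-V/def2-TZVP//B3LYP-D3(BJ)/def2-SVP in the gas phase goes with the more negative charge on C9 at the transition state.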